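`C[C:7](=[O:6])[C@H:3](c1ccco1)[SiH3:5]`

Si5-O6 has to be made and Si5-C3 has to be broken in this reaction: `C[C:7](=[O:6])[C@H:3](c1ccco1)[SiH3:5]>>C/[C:7]([O:6][SiH3:5])=[CH:3]/c1ccco1`. The step drawn here, read from left to right, is a 1,3-shift of a silyl group from carbon to oxygen.

The reactant is a methyl ketone. C7 is the carbonyl carbon, double-bonded to O6, and it carries a methyl group and C3. C3 is a stereocentre as drawn, with four different partners: C7, one hydrogen, Si5 and a furan ring. That ring has five members, four carbons and one oxygen, and it is bonded to C3 through a ring carbon next to the ring oxygen. Si5 bears three hydrogens, and C3 is its one partner that is not hydrogen. The product is a silyl enol ether. Si5 passes from C3 to O6, and O6 now links C7 and Si5. C7-O6 drops to a single bond, and C3-C7 rises to a double bond. On the product side C3 holds one hydrogen and the furan ring, and it is no longer a stereocentre. Across the new double bond as drawn, the methyl group and the furan ring stand on opposite sides, which puts O6 on the same side as the ring.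

Both levels are run on one set of geometries, from B3LYP-D3(BJ)/def2-SVP; electronic energies in the gas phase are used throughout; each reaction energy is taken between the reactant and the product, each at its lowest located minimum. This step's reaction energy reads -11.7 kcal/mol at B3LYP/def2-SVP and -10.8 kcal/mol at B3LYP-D3(BJ)/def2-SVP; that is a shift of +0.9 kcal/mol. Among the 203 steps counted for this class, the median shift is +1.4 kcal/mol and eight of ten fall between +0.2 kcal/mol and +2.8 kcal/mol; this step is among those counted and lies inside that span. On a further step of the class, the estimate of the reaction energy at B3LYP-D3(BJ)/def2-SVP is the value at B3LYP/def2-SVP plus 1.4 kcal/mol; the margin is 1.4 kcal/mol, as far as that span reaches from the median; such a margin covers the move from one level to the other and says nothing of the error left at the second. Applied to this step, the rule turns -11.7 kcal/mol into -10.3 kcal/mol (plus 1.4 kcal/mol); the calculation at B3LYP-D3(BJ)/def2-SVP has -10.8 kcal/mol; the difference, 0.5 kcal/mol, is inside the margin.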